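How far along its path does the saddle point of this step lie, and where does that stand among steps of its kind?

Good question, and we begin with the drawing, since a great deal can be read from it. Take the step as written: `C[S:8]C1CC1.C[C:5](=[O:9])[O:7][OH:4]>>C[S@:8](C1CC1)=[O:4].C[C:5]([OH:9])=[O:7]`. Look at the sulfur partner, `C[S:8]C1CC1`. S8 is bonded to two carbon groups, a methyl group and a cyclopropyl group. The cyclopropyl group is a ring of three carbons. One of those carbons is the atom bonded to S8. Now the other partner, `C[C:5](=[O:9])[O:7][OH:4]`, which is peracetic acid. Read along it from the hydrogen: H4 is bonded to O4, O4 to O7, and O7 to C5. C5 carries a methyl group and the doubly bonded O9. O4 and O7 are neighbouring oxygens, so this partner holds an oxygen-oxygen single bond.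

The step drawn here, read from left to right, is an oxidation of a sulfide or thiophene at sulfur by a peracid.

Now follow the atoms across the arrow. O4 moves from the peracid to sulfur: S8-O4 forms and O4-O7 breaks. In the product `C[S@@:8](=[O:4])C1CC1`, S8 bears the methyl group, the cyclopropyl group and O4, which is drawn as a doubly bonded oxygen, and the configuration at sulfur is drawn as defined. H4 moves as well, from one oxygen to another within the acid part: O4-H4 breaks and H4-O9 forms. So two bonds form and two break, all in the same step. The bonding at C5 changes too: O7-C5 rises to a double bond, and C5-O9 drops to a single bond. The second product, `C[C:5](=[O:7])[OH:9]`, is acetic acid, with the former H4 on O9 and with O7 as its doubly bonded oxygen. The oxygens have traded roles at C5. The methyl group on C5 stays where it was, and so do both carbon groups on S8. The sulfide has gained an oxygen, and the peracid has given one up and become the acid.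

At B3LYP-D3(BJ)/def2-SVP in the gas phase: electronic energies, counted from the complex of the two partners; a bond's progress is the share made of its change in Wiberg bond order between the path's two ends. 11.9 kcal/mol is the barrier, -42.9 kcal/mol the reaction energy. At the saddle point S8-O4 measures 2.19 Å (bond order 0.42), H4-O9 measures 1.69 Å (bond order 0.13), O4-H4 measures 1.00 Å (bond order 0.73) and O4-O7 measures 1.81 Å (bond order 0.53). There the four forming and breaking bonds have come 24% of their way on the mean; in its class, 74 steps computed alike, the median is 26% and eight of ten lie between 22% and 32%: this step lies inside that span. Cut in two at their median reaction energy, -41.7 kcal/mol, these steps part so: the more downhill half has its saddle points at a median of 24%, the other half at 28%: in this class the bonds have come less far at the saddle points of the more downhill steps; this step is of the more downhill half. Three classes computed alike, in the order of their median reaction energies, each with that median and with the median of how far the bonds have come at its saddle points: this step's class, 74 steps: -41.7 kcal/mol, 26%; a [3,3]-sigmatropic rearrangement of an allylic imidate to an amide (the Overman type), 90 steps: -19.1 kcal/mol, 45%; a [2+2] cycloreversion of a beta-lactam to an alkene and an isocyanate, 35 steps: +13.6 kcal/mol, 66%. A next step of this step's class has 6 points to allow for around the class's median: eight of ten or more of its steps keep within that; less far the more downhill that next step is. The def2-SVP basis is too small for the bonds of oxidised sulfur. B3LYP-D3(BJ)/def2-SVP puts this step's reaction energy too high: on the same geometries ωB97M-V/def2-TZVP gives -53.3 kcal/mol. At ωB97M-V/def2-TZVP the median reaction energy for this step's class would be about -52 kcal/mol in place of -41.7 kcal/mol.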